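`c1ccc(C[C@@H:4]([CH2:1][CH:5]=[CH2:6])[CH:9]=[CH2:3])cc1`

Look first at what sits on the reacting atoms. C4 carries a benzyl group, a hydrogen and the vinyl group built from C9 and C3. Its fourth neighbour is C1, a methylene, and C1 bears the second vinyl group, built from C5 and C6. So the chain runs C6, C5, C1, C4, C9, C3, with an alkene at each end. The phenyl ring stands one methylene away from C4. Here is the step as drawn: `c1ccc(C[C@@H:4]([CH2:1][CH:5]=[CH2:6])[CH:9]=[CH2:3])cc1>>c1ccc(C/[CH:4]=[CH:9]/[CH2:3][CH2:6][CH:5]=[CH2:1])cc1`. As drawn, from left to right, this step is a Cope rearrangement.

Which bonds change? The new bond C6-C3 forms and C1-C4 breaks. C5-C1 rises to a double bond and C4-C9 rises to a double bond, while C6-C5 drops to a single bond and C9-C3 drops to a single bond. The reacting atoms form a ring of six atoms, and its shape at the saddle point is a chair.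

What would you expect from these structures alone? The forecaster reasoned that the two allyl halves were of comparable stability. It reasoned that nothing would bias the timing. The forecaster concluded that bond breaking and bond forming would advance together. It expected the transition state to sit roughly midway between reactant and product. It also expected the whole change to run in a single stage with no intermediate. The forecaster pictured the benzyl group as a simple alkyl substituent on a carbon of the breaking bond, and it expected that group to weaken C1-C4 slightly. From that picture it guessed a value for the electronic barrier.

Now follow the path. What follows is electronic energy at B3LYP-D3(BJ)/def2-SVP in the gas phase, with each barrier counted from the minimum at the reactant end of the path, wherever nothing else is named. Charges are IAO charges and bond orders are Wiberg bond orders in the IAO basis.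

Where does the transition state lie? The transition state lies at 50% of the stretch of the path in which the bonds change. The blind forecast that the transition state would be central holds: early or late is judged here by the bond orders: on average the two forming and breaking bonds have come 48% of their way at the transition state (early under 40%, late over 60%), which makes it central; the place on the way, in per cent of the stretch, is a second measure. For C6-C3 and C1-C4, at 50% of the stretch of the path in which the bonds change, the electronic energy at B3LYP-D3(BJ)/def2-SVP in the gas phase is 31.7 kcal/mol above the minimum at the reactant end of the path, with C6-C3 at 2.12 Å (bond order 0.45), C1-C4 at 2.08 Å (0.47). As for the sequence of these two bonds, the blind forecast that the two bonds would change together along the path is left without a verdict here.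

How high is the climb to this saddle point? The calculation gives a barrier of 37.9 kcal/mol at ωB97M-V/def2-TZVP//B3LYP-D3(BJ)/def2-SVP in the gas phase, in electronic energy, above the minimum at the reactant end of the path, and beside it stands a barrier of 31.7 kcal/mol at B3LYP-D3(BJ)/def2-SVP in the gas phase, in electronic energy, above the minimum at the reactant end of the path. The blind forecast of 31.0 kcal/mol for the barrier in electronic energy above the minimum at the reactant end of the path at B3LYP-D3(BJ)/def2-SVP in the gas phase was 0.7 kcal/mol too low, which counts as a hit.

How many stages does the path have? The blind forecast that the path would run in one stage holds: the path has a single stage.

Now look again at C6-C3 and C1-C4: at 96% of the stretch of the path in which the bonds change, the electronic energy at B3LYP-D3(BJ)/def2-SVP in the gas phase is 11.3 kcal/mol above the minimum at the reactant end of the path, with C6-C3 at 1.60 Å (bond order 0.93), C1-C4 at 2.52 Å (0.06). The path goes on beyond the point at 96% of that stretch: the energy there is still 12.8 kcal/mol above the minimum at the product end of the path. The whole step has a reaction energy of -1.5 kcal/mol at B3LYP-D3(BJ)/def2-SVP in the gas phase, in electronic energy, between the minima at the two ends of the path.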